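Question: for the addition `O=[C:4](O)[NH2:7].C/[CH:9]=[CH:6]\N>>C[C@H:9]([C@H:6](N)[C:4](=O)O)[NH2:7]`, what did a forecast made from the structures alone say about the barrier, the lengths of two changing bonds and the position of the transition state, and what does the calculation give?

The forecaster thought of a group transfer on seeing the structures. It pictured the acid lying over the double bond of the amine partner, and it pictured all the bond changes happening at once. The reactants are `[NH2:7][C:4](=O)O` and `C/[CH:9]=[CH:6]\N`, and the product is the single molecule `C[C@@H:9]([NH2:7])[C@H:6](N)[C:4](=O)O`. Read off the drawings, C6-C4 forms, C9-N7 forms and C4-N7 breaks. C6 bears the amino group of the alkene partner and C9 bears its methyl group. The four reacting atoms C4, N7, C9 and C6 make a ring at the transition state.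

The forecaster reasoned that the electronic pairing of the two partners was unfavourable. In the forecaster's view C9 was the nucleophilic end of the double bond, while it thought of C6 as the carbon that would take a nucleophile. It reasoned that C4 was the electrophilic centre of the acid, and that C4 was nevertheless asked to bond to C6. N7 was thought to be a poor leaving group that had to reach C9. The forecaster concluded that neither new bond would profit from the natural polarisation. It also reasoned that cutting the carbon-nitrogen bond of the acid would cost the stabilisation of that group. A high barrier was therefore expected.

For the geometry the forecaster expected C4-N7 to be much stretched at the transition state. It expected C9-N7 to be fairly long there. The forecaster judged that bond making and bond breaking would each be roughly equally advanced, so it expected a central transition state.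

The RGD1 data set reports no path followed from this saddle point at a DFT level; it assigned the saddle point to this reaction with a trained classifier. The saddle point and the energies are the set's: electronic energies at B3LYP-D3/TZVP in the gas phase, each side as the set optimised it, each molecule on its own. Ours, at B3LYP-D3(BJ)/def2-SVP on the set's geometries, are the bond orders (Wiberg, IAO basis) and the IAO charges.

The geometry comes next. The saddle point of the calculation shows lengths of 1.82 Å for C6-C4 and 2.11 Å for C9-N7 and 1.53 Å for C4-N7 at the transition state. On the two bonds to N7: C4-N7 at the transition state, 1.53 Å, is shorter than C9-N7, 2.11 Å. The bond orders that go with these lengths include a bond order of 0.55 for C6-C4 at the transition state, a bond order of 0.36 for C9-N7 and a bond order of 0.84 for C4-N7. The former double bond of the alkene partner has a bond order of 1.21 for C6-C9.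

How far has each bond come? On the carbon-carbon bond: C6-C4 has made 59% of its change in bond order. On the two bonds to nitrogen: C9-N7 has made 35% of its change in bond order, and C4-N7 has made 30% of its change in bond order. At the transition state, C9-N7 is less advanced than C6-C4, and C6-C4 is further along than C4-N7 at the transition state. Over all of them, the three forming and breaking bonds have made 41% of their change in bond order on average at the transition state. The calculation also gives a synchronicity of 0.78 at the transition state.

The charges on the four ring atoms describe the polarisation at that point. The calculation finds C4 with a charge of 0.53 e at the transition state and N7 with a charge of -0.50 e. On the alkene side it finds C6 with a charge of -0.11 e and C9 with a charge of 0.06 e.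

Now the energies. The calculation gives a barrier of 52.8 kcal/mol above the separate reactants. For the whole step it gives a reaction energy that comes to -10.9 kcal/mol. For the way back it gives a reverse barrier above the product that comes to 63.7 kcal/mol.

The verdicts are taken item by item. On the height of the barrier: the blind forecast of 52.0 kcal/mol for the barrier lies 0.8 kcal/mol under the calculated value and counts as a hit. On the bond from nitrogen to the alkene carbon: the blind forecast of 2.05 Å for C9-N7 at the transition state is 0.06 Å shorter than the calculated value and counts as a hit. On the bond inside the acid: the forecast of 1.95 Å for C4-N7 is 0.42 Å longer than the calculated value. On the position of the saddle point: the blind forecast that the transition state would be central holds: the saddle point is central.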